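The oxazol-2-yl member: `CC(C)/[CH:3]=[S+:6]/[O-:4].C[C:9](c1ncco1)=[CH2:5]>>CC(C)[C@H:3]1[S:6][O:4][CH2:5][C@:9]1(C)c1ncco1`

The ethyl member: `CC(C)/[CH:3]=[S+:6]/[O-:4].CC[C:9](C)=[CH2:5]>>CC[C@@:9]1(C)[C@H:3](C(C)C)[S:6][O:4][CH2:5]1`

As drawn, from left to right, either reaction is a 1,3-dipolar cycloaddition of a sulfine (a thiocarbonyl oxide) to an alkene.

Same in both: the sulfine, with an isopropyl group on C3, C3 double-bonded to S6, and O4 singly bonded to S6. S6 is drawn with the positive formal charge and O4 with the negative one. Also the same: the reacting pair of the alkene, C9 double-bonded to C5, where C5 is a terminal methylene and C9 carries a methyl group. Two bonds form in each reaction: C3-C9 and O4-C5. As drawn, no bond breaks outright; C3-S6 drops to a single bond, and C9-C5 drops to a single bond. The one change is the second group on C9. In the oxazol-2-yl member it is an oxazole ring, attached through the carbon between its nitrogen and oxygen; in the ethyl member it is an ethyl group. In both members this group stands directly on C9, an atom that gains a bond. Each product has a neutral ring of five atoms, running C3, S6, O4, C5, C9, with both formal charges gone. C3 keeps its isopropyl group and its hydrogen, and C9 ends up with four carbon neighbours. The oxazol-2-yl member gives `CC(C)[C@H]1SOC[C@]1(C)c1ncco1`, and the ethyl member gives `CC[C@]1(C)COS[C@H]1C(C)C`.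

The barriers are told in electronic energy, all of them at B3LYP-D3(BJ)/def2-SVP; one set of geometries, from the gas phase, serves both media; a gap is called only where it is larger than 1.0 kcal/mol; the zero of both barriers is the separated molecules.

The barriers in the gas phase are 7.4 kcal/mol for the oxazol-2-yl member and 12.4 kcal/mol for the ethyl member; the gap is 5.0 kcal/mol, and the lower barrier is the oxazol-2-yl member's.

In a conductor-like polarizable continuum model of toluene the calculation gives 9.2 kcal/mol for the oxazol-2-yl member and 13.6 kcal/mol for the ethyl member; between the two lies a gap of 4.4 kcal/mol, the oxazol-2-yl member being the lower.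

The change from the gas phase to the conductor-like model of toluene moves the oxazol-2-yl member's barrier by +1.8 kcal/mol and the ethyl member's by +1.2 kcal/mol; taken as the ethyl member's barrier less the oxazol-2-yl member's, the gap is +5.0 kcal/mol in the gas phase and +4.4 kcal/mol in the conductor-like model of toluene, a move of 0.6 kcal/mol.

Over 436 counted pairs, made of 356 reactions of this class, 1.2 kcal/mol is the median size of a barrier's move and 0.3 kcal/mol that of a gap's; eight of ten gaps move by 0.6 kcal/mol or less; counted over the 297 pairs whose gap is called in the gas phase: the same order in the conductor-like model of toluene in 272, the other order in none, too close to call in 25; this pair is one of those counted.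

When a further pair of the class is taken up, take the gap in the gas phase as the estimate of the gap in the conductor-like model of toluene, usually to within 0.6 kcal/mol; a single barrier is another matter: its median move, 1.2 kcal/mol, is at least twice the gap's, 0.3 kcal/mol; these numbers leave aside how near the continuum model comes to the truth.

With 0.6 kcal/mol, the move of this pair's gap lies within the 0.6 kcal/mol that eight of ten keep; and the order stands: the lower barrier is the oxazol-2-yl member's in the gas phase and in the conductor-like model of toluene.

How often such an estimate holds was counted on some computed cases of the class; for further cases it may hold less often.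

Each member's transition state is the endo one; the exo paths are not compared here. Endo and exo go by the alkene's methyl group here, and not by the group that is varied. Oxidised sulfur needs a larger basis than def2-SVP. With the geometries unchanged, a better level, ωB97M-V/def2-TZVP, gives gas-phase barriers of 19.6 kcal/mol for the oxazol-2-yl member and 24.0 kcal/mol for the ethyl member.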